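`N[C:4](N)=[C:7](O)[CH:2]=[O:1]`

What has to change for this step to happen? One bond to hydrogen is made and one is lost: C4-H2 forms and C2-H2 breaks. The reactant `N[C:4](N)=[C:7](O)[CH:2]=[O:1]` carries H2 on the aldehyde carbon C2, which is joined to C7, and C7 in turn is joined to C4, the carbon that bears the two amino groups. In the product `N[CH:4](N)[C:7](O)=[C:2]=[O:1]` the hydrogen stands on C4. As drawn, C7-C4 drops to a single bond and C7-C2 rises to a double bond. The atom H2 thus travels from C2 to C4, past C7, and at the saddle point the reacting atoms form a ring of four atoms.

The structures tell which bonds change; they are silent on the price. How high is the barrier? And how much does the answer depend on the level that is asked? Before any energy can be read, its convention has to be known: the level is B3LYP-D3(BJ)/def2-SVP in the gas phase and the energies are given in electronic energy, unless something else is named; a barrier is counted from the minimum at the reactant end of the path. The saddle point and the minima on both sides of it were optimised there, and every other level is a single point on those geometries.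

What does the geometry's own level give? The calculation gives a barrier of 64.8 kcal/mol in electronic energy above the minimum at the reactant end of the path at B3LYP-D3(BJ)/def2-SVP in the gas phase. What remains of it once the same functional is taken in its plain form? The calculation then gives a barrier of 65.0 kcal/mol in electronic energy above the minimum at the reactant end of the path at B3LYP/def2-SVP//B3LYP-D3(BJ)/def2-SVP in the gas phase. And with the other functional and the other basis set? There the calculation gives a barrier of 67.8 kcal/mol in electronic energy above the minimum at the reactant end of the path at M06-2X/def2-TZVP//B3LYP-D3(BJ)/def2-SVP in the gas phase.

A barrier says nothing yet about where the path ends. For the geometry's own level the calculation gives a reaction energy of 30.8 kcal/mol in electronic energy between the minima at the two ends of the path at B3LYP-D3(BJ)/def2-SVP in the gas phase. Next comes a reaction energy of 30.8 kcal/mol in electronic energy between the minima at the two ends of the path at B3LYP/def2-SVP//B3LYP-D3(BJ)/def2-SVP in the gas phase. The remaining level gives a reaction energy of 27.3 kcal/mol in electronic energy between the minima at the two ends of the path at M06-2X/def2-TZVP//B3LYP-D3(BJ)/def2-SVP in the gas phase.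

How does the barrier move against the geometry's own level? In the calculation, going from B3LYP-D3(BJ)/def2-SVP to B3LYP/def2-SVP//B3LYP-D3(BJ)/def2-SVP, in electronic energy in the gas phase, moves the barrier, counted from the minimum at the reactant end of the path, by 0.2 kcal/mol, which counts as about the same. For the remaining level, going from B3LYP-D3(BJ)/def2-SVP to M06-2X/def2-TZVP//B3LYP-D3(BJ)/def2-SVP, in electronic energy in the gas phase, raises the barrier, counted from the minimum at the reactant end of the path, by 3.0 kcal/mol.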